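Let us write the step on the board and read it slowly: `CS(=O)(=O)[N:7]=[N+:5]=[N-:4].CS(=O)(=O)[C:9](C)=[CH2:3]>>CS(=O)(=O)[N:7]1[N:5]=[N:4][C@:9](C)(S(C)(=O)=O)[CH2:3]1`.

On the left stands `CS(=O)(=O)[N:7]=[N+:5]=[N-:4]`. Its chain of three nitrogens runs N7, N5, N4, with N5 in the middle. N7 carries a methylsulfonyl group, and N4 at the other end of the chain bears no substituent. Beside it stands `CS(=O)(=O)[C:9](C)=[CH2:3]`. Its double bond joins C3 and C9. C3 is a bare methylene end, and C9 bears a methyl group and a second methylsulfonyl group. So a sulfonyl group sits directly on one reacting atom of each partner, N7 in one and C9 in the other. Neither partner holds a ring.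

On the right, `CS(=O)(=O)[N:7]1[N:5]=[N:4][C@:9](C)(S(C)(=O)=O)[CH2:3]1` is a ring of five atoms. Going around it we meet N7, N5, N4, C9 and C3. N7 still holds its sulfonyl group, and C9 now carries four different groups. N7-C3 and N4-C9 are the two bonds that form. C3-C9 and N7-N5 each drop to a single bond.

The step drawn here, read from left to right, is a 1,3-dipolar cycloaddition of an azide to an alkene.

Now for the calculation, and first our terms. Unless something else is named, an energy here is an electronic energy at B3LYP-D3(BJ)/def2-SVP in the gas phase and a barrier is counted from the complex of the two partners. By bond order is meant the Wiberg bond order in the IAO basis, by charge the IAO charge.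

We now walk along the path from the reactant end, with our eyes on N7-C3 and N4-C9. Once 1% of the stretch of the path in which the bonds change lies behind, the electronic energy at B3LYP-D3(BJ)/def2-SVP in the gas phase has come to 12.6 kcal/mol above the complex of the two partners; N7-C3 measures 2.49 Å (bond order 0.06), N4-C9 measures 2.71 Å (0.04).

Where does the transition state lie? 42% of the stretch of the path in which the bonds change lies before the transition state.

How high does it stand? In the calculation the climb to it comes out as a 21.7 kcal/mol barrier above the complex of the two partners, in electronic energy at B3LYP-D3(BJ)/def2-SVP in the gas phase. Beside it we write a 25.4 kcal/mol barrier above the complex of the two partners, in electronic energy at ωB97M-V/def2-TZVP//B3LYP-D3(BJ)/def2-SVP in the gas phase.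

And how far have the two forming bonds come at that point? At the transition state the two forming bonds stand, on average, at 34% of their change in bond order; under 40% counts as early and over 60% as late, so it is early; the per cent of the stretch measures something else, the place on the way. The path has a single stage.

We walk on and come back to N7-C3 and N4-C9. Once 75% of the stretch of the path in which the bonds change lies behind, the electronic energy at B3LYP-D3(BJ)/def2-SVP in the gas phase has come to 7.7 kcal/mol above the complex of the two partners; N7-C3 measures 1.73 Å (bond order 0.77), N4-C9 measures 1.90 Å (0.70). From the point at 75% of that stretch the energy has 28.0 kcal/mol yet to fall to the minimum at the product end of the path. The calculation gives a -20.3 kcal/mol reaction energy between the minima at the two ends of the path, in electronic energy at B3LYP-D3(BJ)/def2-SVP in the gas phase.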